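Student: When someone quotes "the barrier" of this step, which number is that?

Tutor: Let us start from the drawing, `CC[C:7](=O)[N:1](C)/[CH:4]=[N:3]/C(C)(C)C`. C7 is a carbonyl carbon that carries an ethyl chain and is bonded to N1. N1 also carries a methyl group and is bonded to C4. C4 bears one hydrogen and is double-bonded to N3, and N3 carries a tert-butyl group. The whole change is `CC[C:7](=O)[N:1](C)/[CH:4]=[N:3]/C(C)(C)C>>CC[C:7](=O)[N:3](C(C)(C)C)/[CH:4]=[N:1]/C`. Reading across the arrow, C7-N3 forms and C7-N1 breaks in the same step. N1-C4 rises to a double bond and C4-N3 drops to a single bond. The methyl group stays on N1 and the tert-butyl group stays on N3. As drawn, from left to right, this step is a 1,3-shift of an acyl group between the two nitrogens of an amidine.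

That drawing leaves several matters open. How high is the climb from the reactant to the saddle point? From which starting point is it counted? How far does the number move when the same structures are treated at another level? And how far does it move when a surrounding medium enters the calculation? Let us take them in turn.

One convention comes first: the level is ωB97M-V/def2-TZVP//B3LYP-D3(BJ)/def2-SVP in the gas phase, the energies are given in electronic energy and a barrier is counted from the reactant at its lowest located minimum, unless something else is named. For this saddle point the calculation gives a 39.5 kcal/mol barrier in electronic energy above the reactant at its lowest located minimum at ωB97M-V/def2-TZVP//B3LYP-D3(BJ)/def2-SVP in the gas phase.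

Now the starting point. The reactant's lowest minimum is one zero. The path has a minimum of its own at its reactant end, and that is a starting point too. The same saddle point also carries a 36.2 kcal/mol barrier in electronic energy above the minimum at the reactant end of the path at ωB97M-V/def2-TZVP//B3LYP-D3(BJ)/def2-SVP in the gas phase.

Next comes the level. The structures stay fixed here, and only the energy evaluation changes. Level after level on the same structures (the saddle point and the minima on both sides, from B3LYP-D3(BJ)/def2-SVP), the barrier in electronic energy above the reactant at its lowest located minimum in the gas phase reads 38.6 kcal/mol at B3LYP-D3(BJ)/def2-SVP, 40.4 kcal/mol at B3LYP/6-31G(d), 39.0 kcal/mol at B3LYP-D3(BJ)/def2-TZVP, 37.9 kcal/mol at PBE0-D3(BJ)/def2-TZVP and 39.5 kcal/mol at ωB97M-V/def2-TZVP. Three of those readings can be held against the level that produced the geometries. In the first comparison, with B3LYP-D3(BJ)/def2-SVP as the reference, B3LYP/6-31G(d)//B3LYP-D3(BJ)/def2-SVP gives a barrier, counted from the reactant at its lowest located minimum, that is 1.8 kcal/mol higher, in electronic energy in the gas phase. The second comparison keeps the functional and changes the basis set: with B3LYP-D3(BJ)/def2-SVP as the reference, B3LYP-D3(BJ)/def2-TZVP//B3LYP-D3(BJ)/def2-SVP moves the barrier, counted from the reactant at its lowest located minimum, by no more than 0.4 kcal/mol, in electronic energy in the gas phase: the two values count as about the same. The third comparison changes the functional as well: with B3LYP-D3(BJ)/def2-SVP as the reference, PBE0-D3(BJ)/def2-TZVP//B3LYP-D3(BJ)/def2-SVP moves the barrier, counted from the reactant at its lowest located minimum, by no more than 0.7 kcal/mol, in electronic energy in the gas phase: the two values count as about the same.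

What does a surrounding continuum do? Going from the gas phase to a conductor-like polarizable continuum model of acetonitrile at B3LYP-D3(BJ)/def2-SVP, in electronic energy, lowers the barrier, counted from the reactant at its lowest located minimum, by 2.0 kcal/mol. A second model of that solvent gives its own figure: going from the gas phase to the SMD (solvation model based on density) continuum model of acetonitrile at B3LYP-D3(BJ)/def2-SVP, in electronic energy, lowers the barrier, counted from the reactant at its lowest located minimum, by 1.3 kcal/mol. A different solvent closes the list: going from the gas phase to the SMD (solvation model based on density) continuum model of toluene at B3LYP-D3(BJ)/def2-SVP, in electronic energy, moves the barrier, counted from the reactant at its lowest located minimum, by 0.7 kcal/mol: the two values count as about the same.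

That leaves the question of where the step leads. The step shows a reaction energy of 6.5 kcal/mol in electronic energy between the minima at the two ends of the path at B3LYP-D3(BJ)/def2-SVP in the gas phase. It has a reaction energy of 6.0 kcal/mol in electronic energy between the minima at the two ends of the path at ωB97M-V/def2-TZVP//B3LYP-D3(BJ)/def2-SVP in the gas phase.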